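`F[C:5][Cl:2].COC[SiH3:9]`

We have two bonds to make, C5-Si9 and C5-H9, and one to break, Si9-H9, and the step we are drawing on the board is `F[C:5][Cl:2].COC[SiH3:9]>>COC[SiH2:9][C@H:5](F)[Cl:2]`. The step drawn here, read from left to right, is an insertion of a singlet carbene into the Si-H bond of a hydrosilane. Partner A is `F[C:5][Cl:2]`, which bears Cl2 and C5, and partner B is `COC[SiH3:9]`, which bears H9 and Si9.

Let us look at what sits on the reacting atoms. C5 carries fluorine and Cl2, and it carries no hydrogen at all on the left of the arrow. Si9 carries H9, two further hydrogens and a methoxymethyl group. On the right of the arrow, C5 holds fluorine, Cl2, the former H9 and Si9, and Si9 keeps its methoxymethyl group and its two other hydrogens. The bonds we have to make and break join three atoms, C5, Si9 and H9, so H9 moves over from silicon to carbon in the same step that joins silicon to carbon. That leaves us with open questions on the board. Where do these three atoms stand at the saddle point? Which partner gives up electrons to the other? What does it cost to bring each partner into shape, and how high is the climb?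

Geometry comes next. The optimised structure of the saddle point has C5-Si9 at 2.15 Å and C5-H9 at 1.80 Å and Si9-H9 at 1.57 Å at the transition state. For comparison we write beside it an Si9-H9 distance of 1.50 Å at the reactant end of the path, and then a C5-Si9 distance of 1.92 Å at the product end of the path and a C5-H9 distance of 1.10 Å. Which motion carries the atoms across the saddle? The calculation finds a single imaginary frequency of 225i cm-1, and of the stretching of the three forming and breaking bonds in the imaginary mode, C5-H9 makes up 69%.

We fix our scale here: charges are IAO charges and bond orders are Wiberg bond orders in the IAO basis, at B3LYP-D3(BJ)/def2-SVP. How far has each bond travelled by the saddle point? C5-Si9 has made 53% of its change in bond order at the transition state, C5-H9 has made 34% of its change in bond order, and Si9-H9 has made 37% of its change in bond order. The three forming and breaking bonds have made 41% of their change in bond order on average. Which has come furthest? At the transition state, C5-Si9 is further along than C5-H9, and at the transition state, C5-Si9 is further along than Si9-H9. For the two bonds to H9, Si9-H9 and C5-H9 are about equally far along at the transition state. Where does that place the saddle point between the two ends? The saddle point is central, and the path has a single stage.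

Now the electrons. Which way does charge run between the partners? Partner B has given up 0.10 e of charge at the transition state, and partner A has taken up 0.10 e of charge at the transition state. Turning to the frontier orbitals, the gap from the HOMO of partner B to the LUMO of partner A at B3LYP-D3(BJ)/def2-SVP, 4.2 eV, is smaller than the gap from the HOMO of partner A to the LUMO of partner B at B3LYP-D3(BJ)/def2-SVP, 8.6 eV.

Only now do we turn to energies. Energies are given in electronic energy at ωB97M-V/def2-TZVP//B3LYP-D3(BJ)/def2-SVP in the gas phase and a barrier is counted from the separated molecules, unless something else is named. How high is the climb? The calculation gives a barrier of 5.9 kcal/mol at ωB97M-V/def2-TZVP//B3LYP-D3(BJ)/def2-SVP in the gas phase, in electronic energy, above the separated molecules. What does it cost to bend each partner into shape? The electronic distortion energy of partner A at B3LYP-D3(BJ)/def2-SVP in the gas phase, 0.3 kcal/mol, is smaller than that of partner B, 6.3 kcal/mol. Writing the interaction of the two bent partners on the board as well, the 0.3 kcal/mol of electronic energy to distort partner A, the 6.3 kcal/mol of electronic energy to distort partner B and the electronic interaction energy of -2.7 kcal/mol between them add up to the barrier of 3.9 kcal/mol in electronic energy above the separated molecules at B3LYP-D3(BJ)/def2-SVP in the gas phase. And where does the step end? On the far side of the saddle we arrive at a -69.8 kcal/mol reaction energy at ωB97M-V/def2-TZVP//B3LYP-D3(BJ)/def2-SVP in the gas phase, in electronic energy, between the separate, relaxed molecules of the two sides.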